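`C[N:8]([N:9]=[C:2]=O)[CH:1](C)C`

Look at the groups on the reacting atoms. N8 carries a methyl group and an isopropyl group, attached through its central carbon C1, and its third bond runs to N9. N9 belongs to an isocyanate group: it is doubly bonded to C2, and C2 is doubly bonded to oxygen. Here is the step as drawn: `C[N:8]([N:9]=[C:2]=O)[CH:1](C)C>>C[N:8]1[C:2](=O)[N:9]1[CH:1](C)C`. The steps of its class are taken from two public data sets and computed anew: those in which the same pattern of bonds between the same elements forms, breaks and changes in order.

What are you looking at on the left? You have one neutral, open-chain molecule with two nitrogens bonded to each other. N8 has three neighbours, and N9 has two, N8 and C2. What sits on C1? It bears a hydrogen and two methyl groups, and it is bonded to N8. What sits on C2? It has just two neighbours, N9 and the oxygen. There is no ring anywhere on this side and no formal charge on any atom. One molecule goes to one molecule, so you can track every atom across the arrow.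

Which bonds change? Start at C1. C1-N8 breaks. C1-N9 forms, so the isopropyl group leaves N8 and ends on the neighbouring nitrogen. Now turn to C2. N8-C2 forms as a new bond, and N9-C2 drops to a single bond. The bond between the two nitrogens stands on both sides of the arrow, and so do the carbon-oxygen double bond and the methyl group on N8.

What is new in the product? It has a three-membered ring of N8, N9 and C2, with C2 as a carbonyl carbon, and N9 now bears the isopropyl group.

Both barriers are electronic energies in the gas phase, counted from the minimum at the reactant end of the path, on geometries from B3LYP-D3(BJ)/def2-SVP. 86.7 kcal/mol at M06-2X/def2-TZVP, 84.2 kcal/mol at ωB97M-V/def2-TZVP: this step's barrier moves by -2.5 kcal/mol between the two. Among the 101 steps of its class computed alike the median move is -0.8 kcal/mol; between -1.9 kcal/mol and +0.4 kcal/mol lie eight of ten: this step lies under the lower end of that span. Add the class's median to a barrier at M06-2X/def2-TZVP: in eight of ten or more of these steps the sum lay within 1.2 kcal/mol of the barrier at ωB97M-V/def2-TZVP; on a next step of the class allow for as much. For this step the sum is 85.9 kcal/mol and the barrier at ωB97M-V/def2-TZVP 84.2 kcal/mol: 1.7 kcal/mol apart, outside the allowance; with nothing added the two barriers lie 2.5 kcal/mol apart; this step is one of the 101 steps counted.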